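Two bonds have to be made in `CC(C)(C)[N+:2](=[CH2:5])[O-:4].C[C:6]#[C:3]C=O>>CC(C)(C)[N:2]1[CH2:5][C:6](C)=[C:3](C=O)[O:4]1`: C5-C6 joins the methylene carbon of one molecule to an alkyne carbon of the other, and O4-C3 joins the oxygen of the first molecule to the second alkyne carbon. The molecule that supplies C5 and O4 has C5 doubly bonded to N2, which carries a formal positive charge and a tert-butyl group, and O4 is singly bonded to N2 with a formal negative charge. The other molecule is an alkyne with an aldehyde group: the methyl group sits on C6, and the aldehyde group sits on C3. Neither alkyne carbon bears a hydrogen. No link between two atoms is lost as drawn, yet two multiple bonds give up a bond each: C5-N2 drops to a single bond, and the triple bond C6-C3 drops to a double bond. The product holds a new five-membered ring of N2, C5, C6, C3 and O4, and neither N2 nor O4 bears a formal charge any more.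

We have computed 57 reactions of this reaction's class ourselves and counted them into a card (the numbers of one class's reactions, counted together); as drawn, each of them is a 1,3-dipolar cycloaddition of a nitrone to an alkyne; they all pair a nitrone with a disubstituted alkyne. Energies are electronic energies at ωB97M-V/def2-TZVP//B3LYP-D3(BJ)/def2-SVP in the gas phase; a barrier counts from the separated molecules. The card's median barrier is 12.0 kcal/mol, and eight of ten of its barriers lie between 6.5 kcal/mol and 14.5 kcal/mol. The card's test on itself: each member is left out in turn and given the median of the others; the mean absolute error is 2.3 kcal/mol, and 61% of the estimates lie within two kcal/mol. The other members' median gives this reaction 12.0 kcal/mol. Computed, this reaction's barrier comes to 11.4 kcal/mol. The range of eight in ten of the card's barriers has this one inside it. At 0.6 kcal/mol too high, the estimate's miss is smaller than the card's mean error of 2.3 kcal/mol. At the saddle point, C5-C6 spans 2.07 Å to 2.28 Å over the card's middle eight tenths, is estimated at 2.20 Å and calculated at 1.99 Å; O4-C3 spans 2.02 Å to 2.32 Å over the card's middle eight tenths, is estimated at 2.12 Å and calculated at 2.39 Å.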